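Start with the ring as drawn: `C[Si:1](C)(C)[C@@H:9]1[CH:5]=[CH:6][CH:3]=[C:7]1c1ncco1`. It is a five-membered carbon ring with two double bonds, one between C5 and C6 and one between C3 and C7. The trimethylsilyl group sits on C9, the one saturated ring carbon, which also keeps a hydrogen. C9 has two ring neighbours. C5 is a bare methine carbon with one hydrogen, while C7 carries the oxazole ring and no hydrogen. The oxazole ring and the three methyl groups on silicon stay as drawn on both paths.

Silicon can move from C9 to either neighbour, and that is the fork. Path 1 is `C[Si:1](C)(C)[C@@H:9]1[CH:5]=[CH:6][CH:3]=[C:7]1c1ncco1>>C[Si:1](C)(C)[C@H:5]1[CH:9]=[C:7](c2ncco2)[CH:3]=[CH:6]1`. Si1-C5 forms and Si1-C9 breaks. C9-C7 rises to a double bond and C6-C3 rises to a double bond, while C5-C6 drops to a single bond and C3-C7 drops to a single bond. Silicon ends on C5, and the oxazole stays on a ring carbon with a double bond. Path 2 is `C[Si:1](C)(C)[C@H:9]1[CH:5]=[CH:6][CH:3]=[C:7]1c1ncco1>>C[Si:1](C)(C)[C@@:7]1(c2ncco2)[CH:9]=[CH:5][CH:6]=[CH:3]1`. Si1-C7 forms and Si1-C9 breaks. C9-C5 rises to a double bond and C3-C6 rises to a double bond, while C7-C3 drops to a single bond and C6-C5 drops to a single bond. Silicon and the oxazole then share C7, the new saturated ring carbon. The reactants drawn for the two paths are mirror images, but the hand is arbitrary, and either enantiomer can take either path.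

The forecaster reasoned that path 2 would land silicon on a carbon that already bears a ring and would build a quaternary centre there. It thought that the three methyl groups would press against the oxazole at the transition state. The oxazole would also be forced out of conjugation with the diene as C7 turned tetrahedral. The forecaster expected that the product of path 2 would be the less stable isomer and that the transition state would inherit part of that penalty. Path 1 would land silicon on a bare methine and would keep the oxazole conjugated throughout. The forecaster thought that the oxazole could help with negative charge at C7 on path 2, but it judged that this help would not outweigh the cost of the new centre. The forecaster expected that path 1 would have the lower barrier and that a clear gap would separate the two.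

Unless something else is named, an energy here is an electronic energy at ωB97M-V/def2-TZVP on geometries from B3LYP-D3(BJ)/def2-SVP in the gas phase, and a barrier is counted from the reactant at its lowest located minimum. On the order of the two barriers, the blind forecast that path 1 would have the lower barrier holds: the barrier in electronic energy above the reactant at its lowest located minimum at ωB97M-V/def2-TZVP//B3LYP-D3(BJ)/def2-SVP in the gas phase on path 1, 12.4 kcal/mol, is lower than that on path 2, 14.0 kcal/mol. The blind forecast of 3.5 kcal/mol for the gap by which path 1 would lie below the other, both barriers taken in electronic energy above the reactant at its lowest located minimum at ωB97M-V/def2-TZVP//B3LYP-D3(BJ)/def2-SVP in the gas phase, came out 1.9 kcal/mol too large, which counts as a hit.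

Between the two saddle points, the barrier in electronic energy above the reactant at its lowest located minimum at ωB97M-V/def2-TZVP//B3LYP-D3(BJ)/def2-SVP in the gas phase of path 2 lies 1.6 kcal/mol above that of path 1, and path 1 is favoured over path 2, of the paths computed.

What do those two saddle points look like? The bond to watch on each path is the new one to silicon. By bond order is meant the Wiberg bond order in the IAO basis, at B3LYP-D3(BJ)/def2-SVP. Si1-C5 stands at 52% of its change in bond order at the transition state of path 1, and Si1-C9 and Si1-C5 are about equally far along at the transition state of path 1. Turning to the other receiving carbon, the one with the oxazole on it, Si1-C7 stands at 48% of its change in bond order at the transition state of path 2. As for where each saddle point stands on its path, the transition state is central in both paths. Now the two paths as a pair: the two paths are about the same in the mean share of their change in bond order that the two forming and breaking bonds have made, the share of its change in bond order that Si1-C9 has made and the synchronicity, all at the transition state.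

Next come the two products, with silicon on C5 in one and on C7 in the other: the reaction energy in electronic energy between the separate, relaxed molecules of the two sides at ωB97M-V/def2-TZVP//B3LYP-D3(BJ)/def2-SVP in the gas phase on path 1, 1.2 kcal/mol, is lower than that on path 2, 4.2 kcal/mol. Back at the two saddle points, the barrier in electronic energy above the reactant at its lowest located minimum at B3LYP-D3(BJ)/def2-SVP in the gas phase on path 1, 15.1 kcal/mol, is lower than that on path 2, 16.8 kcal/mol.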